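Which bonds change in the step `C/[N+:1]([CH2-:3])=[CH:7]\C#N.CO[C:9](C)=[CH2:5]>>CO[C@@:9]1(C)[CH2:3][N:1](C)[C@@H:7](C#N)[CH2:5]1`, and how high is its barrier?

Two bonds have to be made: C7-C5 and C3-C9 form. C5-C9 and N1-C7 drop to single bonds. No bond breaks: every pair of atoms bonded in the reactants is still bonded in the product.

The reactants show where these bonds begin. `[CH2-:3]/[N+:1](C)=[CH:7]/C#N` is an azomethine ylide. Its N1 carries a methyl group and a formal positive charge and is drawn with a double bond to C7. C3 is a methylene end with a formal negative charge, and C7 carries one hydrogen and the cyano group. `[CH2:5]=[C:9](C)OC` is an enol ether. Its C9 carries a methoxy group and a methyl group, and C5 is the bare methylene end of the double bond.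

The ylide thus has two carbon ends, C3 and C7, and the alkene has two, C5 and C9. As drawn, they pair C7 with C5 and C3 with C9. The carbon with the cyano group therefore meets the methylene end of the alkene, and the carbon with the methoxy and methyl groups meets the methylene end of the ylide.

The product `CO[C@:9]1(C)[CH2:5][C@H:7](C#N)[N:1](C)[CH2:3]1` is a pyrrolidine, a five-membered ring of one nitrogen and four carbons. The ylide contributes three ring atoms, C3, N1 and C7, and the alkene contributes two, C5 and C9. Going round the ring from N1, one meets C3, C9, C5 and C7 in turn, and then N1 again. C9 now stands between two ring methylene carbons, C3 and C5, and holds its methoxy and methyl groups. The drawn product has no formal charges and a defined configuration at C7 and at C9. No hydrogen moves: C3 and C5 are methylene carbons on both sides of the arrow, and C7 has its one hydrogen on both.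

Both C7-C5 and C3-C9 form in the same step, which passes through the exo transition state. Endo and exo go by the alkene's methyl group here, and not by its ether group. The height of that transition state is the remaining question.

Each number in a solvent rests on single points at the gas-phase geometries, in electronic energy at B3LYP-D3(BJ)/def2-SVP, and is set against the gas phase; the barrier is counted from the complex of the two partners; up to 0.5 kcal/mol counts as about the same. The calculation gives this exo transition state a barrier of 8.6 kcal/mol in the gas phase. In acetonitrile the conductor-like model raises the barrier by 2.3 kcal/mol and SMD raises it by 2.6 kcal/mol. In toluene the conductor-like model raises the barrier by 1.1 kcal/mol and SMD raises it by 1.1 kcal/mol. Of the two solvents in the conductor-like model, acetonitrile gives the higher barrier, by 1.2 kcal/mol. The charges are IAO charges. The labelled atoms as drawn are N1, C3 and C7 of the ylide and C5 and C9 of the alkene; at them C7-C5 and C3-C9 form, and C5-C9 and N1-C7 drop to single bonds. At the transition state the labelled atoms bear 0.26 e less charge, signs aside, than at the reactant end of the path. Take 100 steps computed alike whose labelled atoms bear over 0.10 e less charge, signs aside, at the transition state: acetonitrile in the conductor-like model lowers the barrier in 31 of them, leaves it about the same in 36 and raises it in 33; this step is among the 33 with the higher barrier; in SMD acetonitrile raises this step's barrier.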